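Notes to self on a four-centre fragmentation. The forecaster saw only the drawn structures, the bonds that change, the level and the medium; it saw no number from the calculation. The reaction is `C[C:8](=O)[C@@H:6](N)[C:2](=O)[OH:1]>>N[CH:6]=[C:2]=O.C[C:8](=O)[OH:1]`. The reactant `C[C:8](=O)[C@@H:6](N)[C:2](=O)[OH:1]` carries an acetyl group, an amino group and a carboxylic acid group, all on C6. In the drawing, the hydroxyl oxygen O1 leaves the acid carbon C2 and ends up on the ketone carbon C8. So C8-O1 forms, C2-O1 breaks and C6-C8 breaks. What remains of the acid side is `N[CH:6]=[C:2]=O`, and the acetyl group with its new hydroxyl is `C[C:8](=O)[OH:1]`. The reacting atoms O1, C2, C6 and C8 make a ring of four at the transition state.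

Now the forecast. The forecaster reasoned that overlap in a puckered ring of four atoms would be poor. It reasoned that two sigma bonds would have to stretch while only one new bond to oxygen was partly made. The forecaster thought the lone pair of the amino group could stabilise the developing ketene fragment, and it thought the methyl ketone would take up the incoming oxygen readily. The forecaster still expected a costly step, since no proton relay would be at hand. On geometry, the forecaster expected both breaking bonds to be stretched a good way toward the products. It expected C6-C8 to be the longer of the two, because it thought this cleavage would trail the oxygen migration and would need the greater reorganisation. The forecaster judged that the reaction should cost energy overall and that the breaking bonds should be long, so it expected a late transition state.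

Then the calculation, geometry to begin with. The saddle point has a single imaginary frequency of 494i cm-1, and along the path the bonds change in one stage. The distances there come out as 1.65 Å for C8-O1 and 2.16 Å for C6-C8 and 1.67 Å for C2-O1 at the transition state. For reference, the starting structure has a C6-C8 distance of 1.54 Å at the reactant end of the path and a C2-O1 distance of 1.32 Å. A word on definitions: by bond order is meant the Wiberg bond order in the IAO basis, by charge the IAO charge, at B3LYP-D3(BJ)/def2-SVP. On that scale, the three forming and breaking bonds have made 58% of their change in bond order on average at the transition state. Between the two breaking bonds, the bond order of C6-C8 at the transition state, 0.31, is smaller than that of C2-O1, 0.55. So the forecaster's guess that C6-C8 cleavage would trail the oxygen migration does not hold. The bond between C6 and C2 shows a C6-C2 bond order of 1.28 at the transition state.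

Next the energies, with the convention stated once: unless something else is named, an energy here is an electronic energy at ωB97M-V/def2-TZVP on geometries from B3LYP-D3(BJ)/def2-SVP in the gas phase, and a barrier is counted from the minimum at the reactant end of the path. The calculation gives a barrier of 71.1 kcal/mol in electronic energy above the minimum at the reactant end of the path at ωB97M-V/def2-TZVP//B3LYP-D3(BJ)/def2-SVP in the gas phase. For the whole step it gives a reaction energy of 31.3 kcal/mol in electronic energy between the minima at the two ends of the path at ωB97M-V/def2-TZVP//B3LYP-D3(BJ)/def2-SVP in the gas phase.

Verdicts, item by item. On the carbon-carbon distance: the blind forecast of 2.05 Å for C6-C8 at the transition state came out 0.11 Å too short, which counts as a hit. On the carbon-oxygen distance: the forecast of 1.85 Å for C2-O1 came out 0.18 Å too long. On the position along the path: the blind forecast that the transition state would be late does not hold: the transition state is central. On the energy: the blind forecast of 52.0 kcal/mol for the barrier in electronic energy above the minimum at the reactant end of the path at ωB97M-V/def2-TZVP//B3LYP-D3(BJ)/def2-SVP in the gas phase came out 19.1 kcal/mol too low.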